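In `CO[C:3](=[O:7])[N-:8][N+:6]#[C:4]c1ccoc1>>CO[c:3]1[o:7][c:4](-c2ccoc2)[n:6][n:8]1`, an ester group sits on N8 and a furan ring on C4, and these two atoms stand at the ends of a short chain of three atoms. The reactant is an open-chain molecule, neutral overall, with two formal charges side by side: N8 carries the negative one and N6 the positive one. N6 is joined to N8 by a single bond and to C4 by a triple bond. C3 is the carbonyl carbon of the ester group, bonded to N8, to the carbonyl oxygen O7 and to a methoxy group. The furan ring is attached to C4 through a ring carbon that has no bond to the ring oxygen. The carbonyl oxygen O7 reaches across to C4, and the new bond C4-O7 forms. In the same step, C3-O7 drops to a single bond, N8-C3 rises to a double bond, and the triple bond C4-N6 becomes a double bond. The product has no formal charges and holds a new five-membered ring of C3, O7, C4, N6 and N8, in which O7 now bears two carbons.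

Of this reaction's class 31 reactions are computed by us and summarised on a card (the numbers of one class's reactions, counted together); each is, as drawn, a ring closure of an N-acyl nitrile imine to a 1,3,4-oxadiazole; all of them start from a nitrile imine with a methoxycarbonyl group on the end nitrogen and a carbon group on the nitrile carbon. Measured from the minimum at the reactant end of the path, every barrier here is an electronic energy at ωB97M-V/def2-TZVP//B3LYP-D3(BJ)/def2-SVP in the gas phase. 7.0 kcal/mol is the card's median barrier, and 6.4 kcal/mol to 7.9 kcal/mol holds eight of ten of its barriers. The card's test on itself: each member is left out in turn and given the median of the others; the mean absolute error is 0.6 kcal/mol, and 90% of the estimates lie within two kcal/mol. The estimate for this reaction is 7.0 kcal/mol: the median of the members beside it. For this reaction the calculation gives a barrier of 6.4 kcal/mol. This reaction's barrier falls at the lower edge of the span of eight of ten of the card's barriers, within 0.1 kcal/mol of that end. By 0.6 kcal/mol the estimate is too high: a miss about as large as the card's mean error, 0.6 kcal/mol. At the saddle point, C4-O7: between 2.17 Å and 2.24 Å in eight of ten of the card's reactions, 2.23 Å by the card's estimate, 2.21 Å in the calculation.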